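`C[N:3]=[N+:4]=[N-:2].CC[C:9](C)=[CH2:6]`

Five atoms make up the ring in which the bonds change at the transition state: N3, N4, N2, C6 and C9. Three of them are the azide's nitrogen chain, and two are the carbons of the alkene's double bond. The whole reaction, for later reference: `C[N:3]=[N+:4]=[N-:2].CC[C:9](C)=[CH2:6]>>CC[C@:9]1(C)[N:3](C)[N:4]=[N:2][CH2:6]1`.

The azide is `CN=[N+]=[N-]`, labelled `C[N:3]=[N+:4]=[N-:2]`. It is an unbranched chain of three nitrogens. N3 carries the methyl group, N4 is the middle nitrogen with the formal plus charge, and N2 is the bare end with the formal minus charge.

The alkene is `C=C(C)CC`, labelled `CC[C:9](C)=[CH2:6]`. C6 is its methylene end, with two hydrogens. C9 is the other alkene carbon. It has no hydrogen and carries a methyl group and an ethyl group.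

N3-C9 forms, joining the methyl-bearing nitrogen to the carbon with the methyl and ethyl groups. N2-C6 forms in the same step, joining the bare nitrogen end to the methylene end. C9-C6 drops to a single bond, and N3-N4 drops to a single bond. Between N4 and N2 the drawing has a double bond on both sides of the arrow.

The product is `CC[C@@]1(C)CN=NN1C`, labelled `CC[C@:9]1(C)[N:3](C)[N:4]=[N:2][CH2:6]1`. Its ring has five atoms, three nitrogens in a row and two carbons, and it carries no formal charges. N3 keeps its methyl group and is now bonded to N4 and C9 as well. C9 holds N3, C6, the methyl group and the ethyl group, four different groups, and it is drawn with one defined configuration. C6 is a ring methylene between C9 and N2, with its two hydrogens. N4 and N2 carry no substituent. No atom leaves and no hydrogen moves: the product is the two reactants joined.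

This reaction's class has a card, which rests on 47 reactions of our own computing; each is, as drawn, a 1,3-dipolar cycloaddition of an azide to an alkene, and has a path that joins its two ends; all of them are computed here along the path that bonds the substituted carbon of the alkene to the substituted nitrogen of the azide, and pair an azide with a 1,1-disubstituted alkene. The level is ωB97M-V/def2-TZVP//B3LYP-D3(BJ)/def2-SVP in the gas phase, the energies are electronic, and a barrier counts from the separated molecules. From 16.1 kcal/mol to 21.1 kcal/mol run the middle eight tenths of the card's barriers; the median of all is 18.1 kcal/mol. With each member left out in turn, the median of the others misses its barrier by 2.1 kcal/mol on the mean and comes within two kcal/mol for 57% of them. This reaction's own estimate, made without it, is 18.1 kcal/mol. Calculated, the barrier is 20.9 kcal/mol. This barrier lies inside the span in which eight of ten of the card's barriers lie. The estimate missed by 2.8 kcal/mol, too low; that is larger than the card's mean error of 2.1 kcal/mol. At the saddle point, for N3-C9 the card's middle eight tenths run from 2.15 Å to 2.27 Å, the card's estimate is 2.20 Å, the calculated length 2.20 Å; for N2-C6 the card's middle eight tenths run from 1.99 Å to 2.12 Å, the card's estimate is 2.06 Å, the calculated length 2.13 Å. By how far its bonds have changed, this is an early transition state.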